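`O=[c:9]1[o:8][n:1][c:2](-[c:3]2ccc(-c3ccccc3Cl)cc2)[o:7]1`

C2 of the ring bears an aryl group through C3. C9 bears a carbonyl oxygen and stands between the ring oxygens O7 and O8. N1 stands between C2 and O8 and carries no substituent of its own. The reaction as drawn is `O=[c:9]1[o:8][n:1][c:2](-[c:3]2ccc(-c3ccccc3Cl)cc2)[o:7]1>>O=[C:9]=[O:8].Clc1ccccc1-c1cc[c:3]([N:1]=[C:2]=[O:7])cc1`.

As drawn, from left to right, this step is a loss of carbon dioxide from a dioxazolone to an isocyanate (the Lossen type).

What is the reactant built from? Its central ring has five atoms: C9, O8, N1, C2 and O7. Outside that ring, C3 is a carbon of a benzene ring. At the position para to C3, this benzene ring carries a second benzene ring, and that second ring bears a chlorine ortho to the link between the two.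

Which bonds break? Three of them: C3-C2, N1-O8 and C9-O7. Two of these lie in the five-membered ring, so the ring is cut into two fragments. One holds O8 and C9 with its carbonyl oxygen. The other holds N1, C2 and O7. The third broken bond, C3-C2, parts the aryl group from C2.

Which bond forms? One: C3-N1. The aryl group that stood on C2 in the reactant stands on N1 in the product.

Which atoms stay linked? N1 and C2 remain bonded to each other from reactant to product. The chlorine and the ring that carries it take part in no bond change.

What is new in the products? O8-C9 rises to a double bond, and C9 leaves with O8 and its carbonyl oxygen as carbon dioxide, `O=C=O`. C2-O7 rises to a double bond, so C2 now bears N1 and O7 alone, and N1 bears C2 and C3, in `O=C=Nc1ccc(-c2ccccc2Cl)cc1`.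

In this class one molecule passes through the saddle point; level, geometries and harmonic frequencies: B3LYP-D3(BJ)/def2-SVP, gas phase; both barriers count from the reactant at its lowest located minimum.

Vibrations keep half a quantum each even at absolute zero: the zero-point energy; its change on the way to the saddle point goes into the barrier.

In electronic energy 42.2 kcal/mol, with zero-point energy 38.9 kcal/mol: this reaction's correction comes to -3.3 kcal/mol.

233 reactions of the class are counted: their median correction is -3.2 kcal/mol, and four of five run from -3.3 kcal/mol to -3.0 kcal/mol.

Taking 3.2 kcal/mol off the electronic barrier of each of these reactions gave the one with zero-point energy to within 0.2 kcal/mol in at least four cases in five: the margin to keep.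

For this reaction the median correction gives 39.0 kcal/mol, the computed barrier 38.9 kcal/mol: a gap of 0.1 kcal/mol, inside the margin.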